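`N#Cc1cccc(/[C:6](=[CH:9]/[CH:7]=[CH2:8])[CH:5]=[CH2:3])c1`

Start with the bonds to be made and broken, C8-C3 and its neighbours along the chain, and read them off the reaction as drawn: `N#Cc1cccc(/[C:6](=[CH:9]/[CH:7]=[CH2:8])[CH:5]=[CH2:3])c1>>N#Cc1cccc([C:6]2=[CH:5][CH2:3][CH2:8][CH:7]=[CH:9]2)c1`. The step drawn here, read from left to right, is a 6 pi electrocyclic ring closure.

What do you have on the left? You have an open chain of six carbons, running C3, C5, C6, C9, C7, C8, with double bonds at C5-C3, C9-C6 and C8-C7: a conjugated triene. Both chain ends, C3 and C8, are methylene carbons. C5, C9 and C7 each carry one hydrogen. C6 carries the one substituent of the chain, a phenyl ring with a cyano group meta to the point of attachment. Look at the central double bond as drawn as well: across C9-C6, the carbons C5 and C7 stand on the same side.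

Which bond has to be made? There is one, C8-C3, a new bond between the two chain ends. And which has to be broken? None, if you mean a link between two atoms that is lost altogether. The other changes are changes of order. C5-C3 drops to a single bond, C9-C6 drops to a single bond, and C8-C7 drops to a single bond. C6-C5 rises to a double bond, and C7-C9 rises to a double bond.

What is new in the product? It has a ring of six carbons, a cyclohexadiene closed by C8-C3, in which C3 and C8 are two adjacent methylene carbons and C6 bears the cyanophenyl group.

The geometries come from B3LYP-D3(BJ)/def2-SVP; the barriers, electronic energies in the gas phase, count from the reactant at its lowest located minimum. At B3LYP/def2-SVP this step's barrier is 27.8 kcal/mol, at B3LYP-D3(BJ)/def2-SVP 26.6 kcal/mol: a move by -1.2 kcal/mol. Among the 171 steps of its class computed alike the median move is -1.5 kcal/mol; between -3.3 kcal/mol and -1.0 kcal/mol lie eight of ten: this step lies inside that span. A next step of this class computed alike: its barrier at B3LYP/def2-SVP plus the class's median, give or take 1.8 kcal/mol, is what to expect at B3LYP-D3(BJ)/def2-SVP: it held in eight of ten or more of these steps. For this step too the sum came within the allowance: 26.3 kcal/mol, 0.3 kcal/mol from its barrier at B3LYP-D3(BJ)/def2-SVP.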